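I start with the frontier orbitals of the two molecules in this drawing: `C1CCC[C:8](=[O+:4][O-:9])CC1.[NH3:6]>>C1CCC[C:8]([O:4][OH:9])([NH2:6])CC1`. Partner A is `[O-:9][O+:4]=[C:8]1CCCCCC1`, which bears O4, C8 and O9, and partner B is `[NH3:6]`, which bears N6 and H6. Which molecule has electrons to offer, and which has room for them? Partner B has the HOMO of partner B at -6.9 eV at B3LYP-D3(BJ)/def2-SVP, and partner A has the LUMO of partner A at -1.6 eV at B3LYP-D3(BJ)/def2-SVP. Going the other way, partner A has the HOMO of partner A at -5.9 eV at B3LYP-D3(BJ)/def2-SVP, and partner B has the LUMO of partner B at 1.4 eV at B3LYP-D3(BJ)/def2-SVP. Which pairing of filled and empty orbital lies closer? The gap from the HOMO of partner A to the LUMO of partner B at B3LYP-D3(BJ)/def2-SVP, 7.4 eV, is larger than the gap from the HOMO of partner B to the LUMO of partner A at B3LYP-D3(BJ)/def2-SVP, 5.3 eV.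

Now the drawing itself. The ring in partner A has seven carbons and carries one outside group. C8 is the ring carbon with the double bond to O4. O4 has the formal plus charge and holds O9, which has the formal minus charge. N6 holds three hydrogens, and H6 is the one that moves. In the product, C8 carries N6 and O4, and O9 carries the former H6. C8-N6 and O9-H6 are new bonds, N6-H6 breaks, and C8-O4 drops to a single bond. As drawn, from left to right, this step is an addition of an N-H bond across a carbonyl oxide.

Two things are open from the structures. Does N6 reach C8 while H6 still sits on N6? Does H6 cross to O9 in the same motion, or in a stage of its own?

For the bonds, charges are IAO charges and bond orders are Wiberg bond orders in the IAO basis, at B3LYP-D3(BJ)/def2-SVP. The saddle point has lengths of 2.03 Å for C8-N6 and 1.78 Å for O9-H6 and 1.06 Å for N6-H6 at the transition state. Against those stand an N6-H6 distance of 1.03 Å at the reactant end of the path, a C8-N6 distance of 1.46 Å at the product end of the path and an O9-H6 distance of 0.98 Å. How far has each bond come? C8-N6 has made 36% of its change in bond order at the transition state, while O9-H6 has made 12% of its change in bond order, and N6-H6 has made 13% of its change in bond order. The double bond of the drawing appears as C8-O4 with a bond order of 1.34. C8-N6 is further along than O9-H6 at the transition state. What about the hydrogen? Along the path O9-H6 and N6-H6 change together, and along the path the bonds change in one stage. Where between the two ends does this structure lie? The saddle point is early.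

Which way has charge moved by this point? Partner B has given up 0.21 e of charge at the transition state, and partner A has taken up 0.21 e of charge at the transition state.

Then comes the price of the step. What follows is electronic energy at ωB97M-V/def2-TZVP on geometries from B3LYP-D3(BJ)/def2-SVP in the gas phase, with each barrier counted from the complex of the two partners, wherever nothing else is named. What does it cost to bend each partner into shape? The electronic distortion energy of partner A at B3LYP-D3(BJ)/def2-SVP in the gas phase, 18.3 kcal/mol, is larger than that of partner B, 2.0 kcal/mol. Set against that cost, the calculation finds an electronic interaction energy of -22.0 kcal/mol between the two distorted partners at the transition state at B3LYP-D3(BJ)/def2-SVP in the gas phase.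

How high is the climb? The step needs an 8.3 kcal/mol barrier above the complex of the two partners, in electronic energy at ωB97M-V/def2-TZVP//B3LYP-D3(BJ)/def2-SVP in the gas phase. And where does it end? The path finishes with a reaction energy of -30.3 kcal/mol between the minima at the two ends of the path, in electronic energy at ωB97M-V/def2-TZVP//B3LYP-D3(BJ)/def2-SVP in the gas phase.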